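Two bonds form in `O=c1o[cH:7][cH:2][cH:6][cH:3]1.CS/[CH:4]=[CH:8]/C>>CS[C@@H:4]1[C@@H:7]2OC(=O)[C@@H:3]([CH:6]=[CH:2]2)[C@H:8]1C`: C3-C8 and C7-C4. As drawn, from left to right, this step is a Diels-Alder reaction of a 2-pyrone with an alkene. Both new bonds start from the ends of a run of four ring carbons in `O=c1[cH:3][cH:6][cH:2][cH:7]o1`: C3 stands next to the carbonyl carbon, C7 stands next to the ring oxygen, and C6 and C2 lie between them. The alkene `C/[CH:8]=[CH:4]/SC` brings C4, which carries the methylthio group, and C8, which carries the methyl group. C8 thus joins C3, and C4 joins C7. No bond breaks in the drawing, but the bonding around the ring changes: C8-C4 drops to a single bond, C3-C6 and C2-C7 drop to single bonds, and C6-C2 rises to a double bond. The product holds a new six-membered carbon ring made of C3, C6, C2, C7, C4 and C8, and the ester group bridges C3 and C7.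

How high is the barrier to this reorganisation, what reaction energy belongs to it, and how far do these numbers differ from level to level? The saddle point and the minima on both sides were optimised at B3LYP-D3(BJ)/def2-SVP, and every other level taken up here is a single point on those geometries. Unless something else is named, barriers are counted from the separated molecules and given in electronic energy, in the gas phase, at B3LYP-D3(BJ)/def2-SVP. At the geometry's own level, the calculation gives a 17.9 kcal/mol barrier at B3LYP-D3(BJ)/def2-SVP in the gas phase, in electronic energy, above the separated molecules. The overall step comes out with a -24.1 kcal/mol reaction energy at B3LYP-D3(BJ)/def2-SVP in the gas phase, in electronic energy, between the separate, relaxed molecules of the two sides.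

What do the single points give for the same structures? One of the two single-point levels comes next, and the saddle point stands at an 18.7 kcal/mol barrier at M06-2X/6-31G(d)//B3LYP-D3(BJ)/def2-SVP in the gas phase, in electronic energy, above the separated molecules. The two sides of the step are separated by a -31.1 kcal/mol reaction energy at M06-2X/6-31G(d)//B3LYP-D3(BJ)/def2-SVP in the gas phase, in electronic energy, between the separate, relaxed molecules of the two sides. How far does this barrier lie from the starting value? Set against B3LYP-D3(BJ)/def2-SVP, M06-2X/6-31G(d)//B3LYP-D3(BJ)/def2-SVP moves the barrier, counted from the separated molecules, by 0.8 kcal/mol: the two values count as about the same; both barriers are in electronic energy in the gas phase. The remaining level keeps the same functional name with another basis set, and it yields a 19.5 kcal/mol barrier at M06-2X/6-311+G(d,p)//B3LYP-D3(BJ)/def2-SVP in the gas phase, in electronic energy, above the separated molecules. For the step as a whole, the calculation has a -28.7 kcal/mol reaction energy at M06-2X/6-311+G(d,p)//B3LYP-D3(BJ)/def2-SVP in the gas phase, in electronic energy, between the separate, relaxed molecules of the two sides. The last question is the shift of this barrier, and here set against B3LYP-D3(BJ)/def2-SVP, M06-2X/6-311+G(d,p)//B3LYP-D3(BJ)/def2-SVP raises the barrier, counted from the separated molecules, by 1.6 kcal/mol; both barriers are in electronic energy in the gas phase.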